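`[cH:9]1[cH:10][n:1][n:2][cH:7][n:4]1.CC(=O)N[CH:8]=[CH2:6]`

What does one acetamido group on C8 change when the ring `[cH:9]1[cH:10][n:1][n:2][cH:7][n:4]1` takes up the alkene `CC(=O)N[CH:8]=[CH2:6]`? The whole step is drawn as `[cH:9]1[cH:10][n:1][n:2][cH:7][n:4]1.CC(=O)N[CH:8]=[CH2:6]>>CC(=O)N[C@H:8]1[C@@H:7]2[N:2]=[N:1][C@@H:10]([CH:9]=[N:4]2)[CH2:6]1`. C7 and C10 stand opposite each other in the ring, and each takes one end of the alkene: two bonds form, C7-C8 and C10-C6. In the same step C6-C8 drops to a single bond, N1-N2 rises to a double bond and C9-N4 rises to a double bond; the product is a bridged bicycle with C7 and C10 as its bridgeheads. The reference is the hydrogen member, with the alkene `[CH2:6]=[CH2:8]`, drawn as `[cH:9]1[cH:10][n:1][n:2][cH:7][n:4]1.[CH2:6]=[CH2:8]>>[CH:9]1=[N:4][C@@H:7]2[N:2]=[N:1][C@H:10]1[CH2:6][CH2:8]2`: C8 carries a hydrogen in place of the acetamido group, and the ring is the same. The varied group thus sits directly on an atom that gains a bond, while C6, at the other end of the alkene, carries no such group in either member. Does the barrier respond, and in which direction? Do the two new bonds respond alike, or does the bond at the substituted carbon behave differently from the one at the other end?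

Unless something else is named, an energy here is an electronic energy at ωB97M-V/def2-TZVP on geometries from B3LYP-D3(BJ)/def2-SVP in the gas phase, and a barrier is counted from the separated molecules. In the calculation, from the hydrogen member to the acetamido member the barrier in electronic energy above the separated molecules at ωB97M-V/def2-TZVP//B3LYP-D3(BJ)/def2-SVP in the gas phase goes up by 2.5 kcal/mol, from 18.3 kcal/mol to 20.8 kcal/mol. The two transition states can now be read bond by bond, and the bond orders are of Wiberg's kind, in the IAO basis, at B3LYP-D3(BJ)/def2-SVP. The group stands on C8. The next bond to ask about is C7-C8, which ends on that carbon. How far has it come? The share of its change in bond order that C7-C8 has made at the transition state of the hydrogen member, 41%, is larger than that at the transition state of the acetamido member, 33%. At the other end of the alkene stands C10-C6, and the question is the same: how far has this bond come? The share of its change in bond order that C10-C6 has made at the transition state of the acetamido member, 54%, is larger than that at the transition state of the hydrogen member, 40%. Within each member the two bonds can also be set against each other: at the transition state of the hydrogen member, C7-C8 and C10-C6 are about equally far along, whereas at the transition state of the acetamido member, C7-C8 is less advanced than C10-C6. How evenly do the two bonds change, and how much of the change has been made overall? The synchronicity at the transition state of the hydrogen member, 0.99, is larger than that at the transition state of the acetamido member, 0.76, and the mean share of their change in bond order that the two forming bonds have made at the transition state of the hydrogen member, 41%, and that at the transition state of the acetamido member, 43%, are about the same. Along the path, the transition state is central in both members. At the product end, the reaction energy in electronic energy between the separate, relaxed molecules of the two sides at ωB97M-V/def2-TZVP//B3LYP-D3(BJ)/def2-SVP in the gas phase for the acetamido member, -16.1 kcal/mol, is higher than that for the hydrogen member, -21.1 kcal/mol. For comparison, the barrier in electronic energy above the separated molecules at B3LYP-D3(BJ)/def2-SVP in the gas phase for the acetamido member, 16.4 kcal/mol, is higher than that for the hydrogen member, 14.9 kcal/mol. How does the barrier in this pair go with the share of change in C10-C6 at the transition state? In this pair the lower barrier in electronic energy above the separated molecules at ωB97M-V/def2-TZVP//B3LYP-D3(BJ)/def2-SVP in the gas phase goes with the smaller share of its change in bond order that C10-C6 has made at the transition state.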